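On seeing the two structures, the forecaster thought of a cycloaddition in which a three-atom unit would add across the ring double bond in a single event. The drawn reaction is `[CH:7]#[N+:4][O-:8].CO[C:1]1=[CH:6]C(=O)CCC1>>CO[C@@:1]12CCCC(=O)[C@@H:6]1[CH:7]=[N:4][O:8]2`. In it, partner A is `[CH:7]#[N+:4][O-:8]`, which bears N4, C7 and O8, and partner B is `CO[C:1]1=[CH:6]C(=O)CCC1`, which bears C1 and C6. Read off the drawing, C7-C6 forms and O8-C1 forms, so a new five-membered ring is closed onto the six-membered ring that carries the ketone, and the methoxy group ends up on the ring-fusion atom C1.

The forecaster reasoned that the methoxy group on C1 would push electron density toward C6, and that the neighbouring ketone would pull it back. It reasoned that C6 would nevertheless keep the richer density and would attack C7. The oxygen end of the three-atom unit was expected to close onto C1 afterwards. To the forecaster, the carbon-carbon contact should therefore be the tighter of the two at the saddle point, and the carbon-oxygen contact should be the more stretched one. The forecaster argued that the substitution at C1, an atom that would become quaternary, should add to that stretch.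

For the barrier, the forecaster judged that the polarised alkene would help an uneven approach. It reasoned that giving up the conjugation between the methoxy group, the double bond and the ketone would cost energy, and that organising a bicyclic arrangement out of the complex would cost more. On the look of the saddle point, the forecaster thought that both new bonds would still be long and that the pi systems would be only partly disturbed. It concluded that the saddle point would be neither on the reactant side nor on the product side, and the guess was central.

The geometry comes before the energies. In the optimised saddle point the reacting atoms form a ring of five atoms, and the carbon-carbon contact appears as C7-C6 measuring 2.15 Å at the transition state; for reference, the same contact ends as C7-C6 measuring 1.51 Å at the product end of the path. On this distance, the blind forecast of 2.15 Å for C7-C6 at the transition state was exactly right, which counts as a hit. The other contact is found as O8-C1 measuring 2.50 Å, and it finishes as O8-C1 measuring 1.44 Å at the product end of the path. The blind forecast of 2.45 Å for O8-C1 at the transition state was 0.05 Å too short, which counts as a hit.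

How much bonding these distances carry is a separate question, and a convention is needed to put it: by bond order is meant the Wiberg bond order in the IAO basis, by charge the IAO charge, at B3LYP-D3(BJ)/def2-SVP. In the calculation, C7-C6 has made 31% of its change in bond order at the transition state, while O8-C1 has made 17% of its change in bond order. As to the sequence, along the path O8-C1 lags behind C7-C6, and along the path the bonds change in one stage. Averaged, the two forming bonds have made 24% of their change in bond order on average at the transition state. Concerning the position of the saddle point, the blind forecast that the transition state would be central does not hold: the saddle point is early.

The flow of charge between the two molecules can be stated as well: partner A has taken up 0.11 e of charge at the transition state. The frontier orbitals leave the direction open, in that the gap from the HOMO of partner A to the LUMO of partner B at B3LYP-D3(BJ)/def2-SVP, 6.5 eV, and the gap from the HOMO of partner B to the LUMO of partner A at B3LYP-D3(BJ)/def2-SVP, 6.6 eV, are about the same.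

The energies need their own convention: barriers are counted from the complex of the two partners; unless something else is named they are given in free energy (harmonic, 1 atm), in the gas phase, at ωB97M-V/def2-TZVP//B3LYP-D3(BJ)/def2-SVP. The price of reaching the saddle-point geometry can be split between the two molecules, and the 19.9 kcal/mol of electronic energy to distort partner A, the 9.3 kcal/mol of electronic energy to distort partner B and the electronic interaction energy of -19.3 kcal/mol between them add up to the barrier of 9.9 kcal/mol in electronic energy above the separated molecules at B3LYP-D3(BJ)/def2-SVP in the gas phase. The product side of the path lies at a reaction energy of -36.3 kcal/mol in free energy (harmonic, 1 atm) between the minima at the two ends of the path at ωB97M-V/def2-TZVP//B3LYP-D3(BJ)/def2-SVP in the gas phase. For the climb itself, the computed result is an 18.8 kcal/mol barrier in free energy (harmonic, 1 atm) above the complex of the two partners at ωB97M-V/def2-TZVP//B3LYP-D3(BJ)/def2-SVP in the gas phase. Against this value, the blind forecast of 22.0 kcal/mol for the barrier in free energy (harmonic, 1 atm) above the complex of the two partners at ωB97M-V/def2-TZVP//B3LYP-D3(BJ)/def2-SVP in the gas phase was 3.2 kcal/mol too high.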